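Both open-chain reactants, `O=[C:8]=[CH:5]/[CH:1]=[CH:9]\[CH:4]=[CH:2]/[N+](=O)[O-]` and `O=[C:8]=[CH:5]/[CH:1]=[CH:9]\[CH:4]=[CH:2]/C(F)(F)F`, have the ketene carbon C8 at one end of a conjugated chain and the substituted carbon C2 at the other. C8-C2 forms and closes a ring, giving `O=[C:8]1[CH:5]=[CH:1][CH:9]=[CH:4][C@@H:2]1[N+](=O)[O-]` and `O=[C:8]1[CH:5]=[CH:1][CH:9]=[CH:4][C@@H:2]1C(F)(F)F` in the same order. C5-C1 and C9-C4 rise to double bonds, while C8-C5, C1-C9 and C4-C2 drop to single bonds. The group on C2 is what varies: nitro in one member, trifluoromethyl in the other. It therefore sits directly on an atom that gains a bond, and C2 is saturated in the drawn products.

The forecaster reasoned that C2 would supply electron density toward C8 as the new bond forms. It expected anything that drains density from C2 to slow the closure. The forecaster argued that the nitro group would do this through conjugation with the diene. It reasoned that this conjugation would be lost as C2 becomes tetrahedral, and that the reactant end of the path would be stabilised. The forecaster assumed that the trifluoromethyl group would withdraw through the sigma framework alone, with no conjugation to forfeit. It concluded that the trifluoromethyl member would have the lower barrier, and it guessed a size for the gap.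

Unless something else is named, an energy here is an electronic energy at ωB97M-V/def2-TZVP on geometries from B3LYP-D3(BJ)/def2-SVP in the gas phase, and a barrier is counted from the minimum at the reactant end of the path. As to the ordering of the two barriers, the blind forecast that the trifluoromethyl member would have the lower barrier does not hold: the barrier in electronic energy above the minimum at the reactant end of the path at ωB97M-V/def2-TZVP//B3LYP-D3(BJ)/def2-SVP in the gas phase for the trifluoromethyl member, 16.8 kcal/mol, is higher than that for the nitro member, 14.7 kcal/mol. On the size of the separation, the blind forecast of 3.0 kcal/mol for the gap by which the trifluoromethyl member would lie below the other, both barriers taken in electronic energy above the minimum at the reactant end of the path at ωB97M-V/def2-TZVP//B3LYP-D3(BJ)/def2-SVP in the gas phase, came out 5.1 kcal/mol too large. Going from the nitro member to the other, the barrier in electronic energy above the minimum at the reactant end of the path at ωB97M-V/def2-TZVP//B3LYP-D3(BJ)/def2-SVP in the gas phase of the trifluoromethyl member lies 2.1 kcal/mol above that of the nitro member.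

The saddle points come next, and with them the bond that ends on the substituted carbon. The bond orders are of Wiberg's kind, in the IAO basis, at B3LYP-D3(BJ)/def2-SVP. For C8-C2 in the two optimised structures, the two members are about the same in the C8-C2 distance and the share of its change in bond order that C8-C2 has made, all at the transition state. Along the path, the transition state is early in both members.

The remaining contrast lies at the far end of the step, in the closed rings: the reaction energy in electronic energy between the minima at the two ends of the path at ωB97M-V/def2-TZVP//B3LYP-D3(BJ)/def2-SVP in the gas phase for the nitro member, -26.0 kcal/mol, is higher than that for the trifluoromethyl member, -28.4 kcal/mol. For comparison, the calculation also gives a barrier for the nitro member of 12.7 kcal/mol in electronic energy above the minimum at the reactant end of the path at B3LYP-D3(BJ)/def2-SVP in the gas phase. Beside it stands a barrier for the trifluoromethyl member of 12.4 kcal/mol in electronic energy above the minimum at the reactant end of the path at B3LYP-D3(BJ)/def2-SVP in the gas phase.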